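Notes to self on the hydrogen shift in `C1=N[C@H]2C[C@H]2CO1`, with labels `C1[C@@H]2[C@H]1[N:5]=[CH:3]O[CH2:9]2`.

Start from what is drawn. The reactant has a six-membered ring that shares one edge with a cyclopropane. In the six-membered ring, C3 carries one hydrogen, is double-bonded to N5 and is single-bonded to the ring oxygen. That oxygen is also bonded to C9, the methylene carbon that holds H9. C9 and N5 each sit next to one of the two cyclopropane carbons at the ring fusion. In the product `C1[C@@H]2[C@H]1[NH:5][CH:3]=[O+][CH-:9]2` the nitrogen carries H9, the oxygen is drawn with a positive charge and a double bond to C3, and C9 is drawn with a negative charge. So the bookkeeping is short. C9-H9 breaks. N5-H9 forms. C3-N5 drops to a single bond. The reacting atoms make a ring of five: C9, the oxygen, C3, N5 and H9.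

Now the guesses from the structures alone. The forecaster reasoned that a carbanion beside an oxygen would get scant support from its neighbours, so the product should lie high in energy. It reasoned that a hydrogen crossing a small ring toward a poorly aligned nitrogen lone pair should pay for it in the barrier. The forecaster argued that the fused cyclopropane would stiffen the six-membered ring and should resist bringing C9 and N5 closer. With so costly a product, the transition state was expected to look like the product. The forecaster thought that breaking C9-H9 would be the hard part, so it expected that bond to give way ahead of the closing of N5-H9. The forecaster pictured no hidden intermediate and expected one continuous stage.

Conventions before any numbers: what follows is electronic energy at B3LYP-D3(BJ)/def2-SVP in the gas phase wherever nothing else is named, with each barrier counted from the minimum at the reactant end of the path. Also, by bond order is meant the Wiberg bond order in the IAO basis.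

Walk the path from the reactant end. What to look at near the start of the stretch is how H9 stands between its two partners and what the energy is there. The calculation gives this position: 5% into the stretch of the path in which the bonds change, the electronic energy at B3LYP-D3(BJ)/def2-SVP in the gas phase stands at 36.6 kcal/mol above the minimum at the reactant end of the path; N5-H9 is 1.83 Å long (bond order 0.06), C9-H9 is 1.13 Å long (0.88).

Next thing to check is the top of the profile, again with an eye on the two bonds to H9. As for where that lies, the transition state comes at 44% of the stretch of the path in which the bonds change. At that point, 44% into the stretch of the path in which the bonds change, the electronic energy at B3LYP-D3(BJ)/def2-SVP in the gas phase stands at 73.6 kcal/mol above the minimum at the reactant end of the path; N5-H9 is 1.23 Å long (bond order 0.56), C9-H9 is 1.66 Å long (0.36).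

How high is the climb? The calculation gives a barrier of 73.6 kcal/mol in electronic energy above the minimum at the reactant end of the path at B3LYP-D3(BJ)/def2-SVP in the gas phase. Single points on the same geometries give a barrier of 74.9 kcal/mol in electronic energy above the minimum at the reactant end of the path at ωB97M-V/def2-TZVP//B3LYP-D3(BJ)/def2-SVP in the gas phase. On the height: the blind forecast of 56.0 kcal/mol for the barrier in electronic energy above the minimum at the reactant end of the path at B3LYP-D3(BJ)/def2-SVP in the gas phase came out 17.6 kcal/mol too low.

On the position of the saddle point: the blind forecast that the transition state would be late holds: judged by how far the bond changes have come, the transition state is late.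

On the sequence of the two bonds to H9: the forecast that C9-H9 would change before N5-H9 along the path stays open: the calculation does not settle it.

On the shape of the path: the forecast that the path would run in one stage holds: the path has a single stage.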